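What exactly sits on the reacting atoms? The drawing has to answer that first: `CC(C)(C)C[C:8]#[CH:5].C[B:4](C)[Cl:3]>>CC(C)(C)C/[C:8](=[CH:5]/[B:4](C)C)[Cl:3]`. On the left, C5 is the end carbon of the triple bond and carries one hydrogen. Its partner C8 carries a methylene group, and that methylene carries a tert-butyl group. B4 carries two methyl groups and Cl3. On the right, B4 stands on C5, Cl3 stands on C8, and the two methyl groups have stayed on boron. As drawn, from left to right, this step is a haloboration of an alkyne, boron and the halogen adding to one side over four centres.

What must change can also be read from the drawing. C5-B4 forms, C8-Cl3 forms and B4-Cl3 breaks, while C5-C8 is drawn triple on the left and double on the right. The drawing stops there, and a careful reader still has three questions. Where was the saddle point located? How high does it stand? How far does that number differ from one level to the next?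

The saddle point and the minima on both sides were optimised at B3LYP-D3(BJ)/def2-SVP, and each other level here is a single point on those geometries. What follows is electronic energy at B3LYP-D3(BJ)/def2-SVP in the gas phase, with each barrier counted from the separated molecules, wherever nothing else is named. What, then, is the height of the saddle point at the level of the geometries? The calculation gives a barrier that comes to 11.9 kcal/mol above the separated molecules, in electronic energy at B3LYP-D3(BJ)/def2-SVP in the gas phase. And what lies between the two sides of the reaction? Here the computed answer is a reaction energy that comes to -15.1 kcal/mol between the separate, relaxed molecules of the two sides, in electronic energy at B3LYP-D3(BJ)/def2-SVP in the gas phase.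

One level is only one answer, so a second has to be heard. The next to ask is ωB97X-D/def2-SVP, which keeps the basis set of the optimisation and changes the functional. What does it give for the saddle point? It gives a barrier that comes to 14.5 kcal/mol above the separated molecules, in electronic energy at ωB97X-D/def2-SVP//B3LYP-D3(BJ)/def2-SVP in the gas phase. For the two sides, the same single points yield a reaction energy that comes to -14.7 kcal/mol between the separate, relaxed molecules of the two sides, in electronic energy at ωB97X-D/def2-SVP//B3LYP-D3(BJ)/def2-SVP in the gas phase. What is the size of the shift? Set against B3LYP-D3(BJ)/def2-SVP, ωB97X-D/def2-SVP//B3LYP-D3(BJ)/def2-SVP raises the barrier, counted from the separated molecules, by 2.6 kcal/mol; both barriers are in electronic energy in the gas phase.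

There remains M06-2X/6-31G(d), which differs from the optimisation level in functional and in basis set. Its single points put the saddle point at a barrier that comes to 14.9 kcal/mol above the separated molecules, in electronic energy at M06-2X/6-31G(d)//B3LYP-D3(BJ)/def2-SVP in the gas phase. The two sides stand apart by a reaction energy that comes to -13.0 kcal/mol between the separate, relaxed molecules of the two sides, in electronic energy at M06-2X/6-31G(d)//B3LYP-D3(BJ)/def2-SVP in the gas phase. And the shift here? Set against B3LYP-D3(BJ)/def2-SVP, M06-2X/6-31G(d)//B3LYP-D3(BJ)/def2-SVP raises the barrier, counted from the separated molecules, by 3.0 kcal/mol; both barriers are in electronic energy in the gas phase.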